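The bonds we have to make and break are in `C[SiH:9](C)[O:3]/[CH:8]=[CH:2]\[C:5](c1cccc(C#N)c1)=[O:6]>>C[SiH:9](C)[O:6]/[C:5](c1cccc(C#N)c1)=[CH:2]\[CH:8]=[O:3]`: O6-Si9 forms and O3-Si9 breaks. As drawn, from left to right, this step is a 1,5-shift of a silyl group between the two oxygens of a silyl enol ether of a 1,3-dicarbonyl compound. Reading the drawing along the chain, Si9 starts on O3 and ends on O6. C5-C2 rises to a double bond, C8-O3 rises to a double bond, O6-C5 drops to a single bond and C2-C8 drops to a single bond.

Which number do we call the barrier, when one saddle point can be quoted in several kinds of energy? How far does that number move with the method, and with the medium around the molecule? And where does the step end, relative to where it began?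

We need a common footing before any value goes on the board: barriers are counted from the reactant at its lowest located minimum; unless something else is named they are given in electronic energy, in the gas phase, at ωB97M-V/def2-TZVP//B3LYP-D3(BJ)/def2-SVP. For this saddle point the calculation gives an 8.0 kcal/mol barrier in electronic energy above the reactant at its lowest located minimum at ωB97M-V/def2-TZVP//B3LYP-D3(BJ)/def2-SVP in the gas phase.

Now we walk through the kinds of energy, one at a time, starting from that bare electronic energy. Zero-point energy is the vibrational energy that a molecule keeps even at absolute zero. Including it, we write an 8.0 kcal/mol barrier in electronic energy with zero-point energy above the reactant at its lowest located minimum at ωB97M-V/def2-TZVP//B3LYP-D3(BJ)/def2-SVP in the gas phase. Enthalpy is next, with a 7.2 kcal/mol barrier in enthalpy above the reactant at its lowest located minimum at ωB97M-V/def2-TZVP//B3LYP-D3(BJ)/def2-SVP in the gas phase. Free energy comes after that, and the harmonic treatment gives a 10.2 kcal/mol barrier in free energy (harmonic, 1 atm) above the reactant at its lowest located minimum at ωB97M-V/def2-TZVP//B3LYP-D3(BJ)/def2-SVP in the gas phase. At the level of the geometry itself, going from electronic energy to free energy (harmonic, 1 atm) at B3LYP-D3(BJ)/def2-SVP in the gas phase raises the barrier, counted from the reactant at its lowest located minimum, by 2.2 kcal/mol. Treating the low modes after Grimme, we arrive at a 9.3 kcal/mol barrier in free energy (low modes after Grimme, 1 atm) above the reactant at its lowest located minimum at ωB97M-V/def2-TZVP//B3LYP-D3(BJ)/def2-SVP in the gas phase. Back at the level of the geometry, going from electronic energy to free energy (low modes after Grimme, 1 atm) at B3LYP-D3(BJ)/def2-SVP in the gas phase raises the barrier, counted from the reactant at its lowest located minimum, by 1.3 kcal/mol. Last among the kinds is the standard state, where we write a 10.2 kcal/mol barrier in free energy (harmonic, 1 M) above the reactant at its lowest located minimum at ωB97M-V/def2-TZVP//B3LYP-D3(BJ)/def2-SVP in the gas phase and a 9.3 kcal/mol barrier in free energy (low modes after Grimme, 1 M) above the reactant at its lowest located minimum at ωB97M-V/def2-TZVP//B3LYP-D3(BJ)/def2-SVP in the gas phase.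

Now we hold the geometries still and change only the method. Keeping the structures of the saddle point and of the minima on both sides as B3LYP-D3(BJ)/def2-SVP gave them, the barrier in electronic energy above the reactant at its lowest located minimum in the gas phase is 8.0 kcal/mol at B3LYP-D3(BJ)/def2-SVP, 7.9 kcal/mol at M06-2X/6-31G(d), 9.3 kcal/mol at M06-2X/def2-TZVP, 8.6 kcal/mol at ωB97X-D/def2-SVP and 8.0 kcal/mol at ωB97M-V/def2-TZVP. We take the alternatives one by one against the method that made the geometries. Here, in electronic energy in the gas phase, the change from B3LYP-D3(BJ)/def2-SVP to M06-2X/6-31G(d)//B3LYP-D3(BJ)/def2-SVP moves the barrier, counted from the reactant at its lowest located minimum, by 0.1 kcal/mol, which counts as about the same. Next, in electronic energy in the gas phase, the change from B3LYP-D3(BJ)/def2-SVP to M06-2X/def2-TZVP//B3LYP-D3(BJ)/def2-SVP raises the barrier, counted from the reactant at its lowest located minimum, by 1.3 kcal/mol. And in electronic energy in the gas phase, the change from B3LYP-D3(BJ)/def2-SVP to ωB97X-D/def2-SVP//B3LYP-D3(BJ)/def2-SVP moves the barrier, counted from the reactant at its lowest located minimum, by 0.6 kcal/mol, which counts as about the same.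

The surroundings come last on our board. Going from the gas phase to a conductor-like polarizable continuum model of toluene at B3LYP-D3(BJ)/def2-SVP, in electronic energy, moves the barrier, counted from the reactant at its lowest located minimum, by 0.3 kcal/mol, which counts as about the same, and going from the gas phase to the SMD (solvation model based on density) continuum model of toluene at B3LYP-D3(BJ)/def2-SVP, in electronic energy, moves the barrier, counted from the reactant at its lowest located minimum, by 0.4 kcal/mol, which counts as about the same. In the other continuum, going from the gas phase to a conductor-like polarizable continuum model of acetonitrile at B3LYP-D3(BJ)/def2-SVP, in electronic energy, moves the barrier, counted from the reactant at its lowest located minimum, by 0.6 kcal/mol, which counts as about the same, and going from the gas phase to the SMD (solvation model based on density) continuum model of acetonitrile at B3LYP-D3(BJ)/def2-SVP, in electronic energy, moves the barrier, counted from the reactant at its lowest located minimum, by 0.9 kcal/mol, which counts as about the same.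

The step shows a reaction energy of 0.6 kcal/mol in electronic energy between the minima at the two ends of the path at B3LYP-D3(BJ)/def2-SVP in the gas phase. The path closes with a reaction energy of 1.0 kcal/mol in electronic energy between the minima at the two ends of the path at ωB97M-V/def2-TZVP//B3LYP-D3(BJ)/def2-SVP in the gas phase.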